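`C[Si](C)(C)C[C:2]1=[N:7][C@H:1](C)[CH2:9]1`

Start with what you can read straight off the drawing. C2 carries a trimethylsilylmethyl group, and the silicon stands one atom away from C2, on the methylene between them. C1 carries a methyl group and one hydrogen. C9 is a methylene with two hydrogens. N7 sits between C2 and C1, with a double bond to C2. The molecule holds a four-membered ring. Here is the change you are going to follow: `C[Si](C)(C)C[C:2]1=[N:7][C@H:1](C)[CH2:9]1>>C[Si](C)(C)C[C:2](=[CH2:9])/[N:7]=[CH:1]\C`. As drawn, from left to right, this step is a four-electron ring opening of a 1-azetine.

Now compare the two sides, atom by atom. Nothing is added and nothing leaves: both sides hold the same atoms. What has to change? C9-C1 breaks, and that opens the ring. C9-C2 rises to a double bond. N7-C1 rises to a double bond. C2-N7 drops to a single bond. Read along the chain C9, C2, N7, C1 on the right-hand side and you meet double, single, double. On the left, those same four atoms are closed up with one double bond among them. The trimethylsilylmethyl group stays on C2, and the methyl group stays on C1. C1 is a stereocentre on the left; on the right it has three neighbours, and C9 is a terminal methylene.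

You need two conventions for what comes next. Unless something else is named, an energy here is an electronic energy at B3LYP-D3(BJ)/def2-SVP in the gas phase, and a barrier is counted from the minimum at the reactant end of the path. The bond orders are of Wiberg's kind, in the IAO basis and the charges are IAO charges.

Now walk along the path, and keep your eye on C9-C1, the bond that breaks. 5% into the stretch of the path in which the bonds change, the electronic energy at B3LYP-D3(BJ)/def2-SVP in the gas phase stands at 16.7 kcal/mol above the minimum at the reactant end of the path; C9-C1 is 1.79 Å long (bond order 0.91).

In how many stages do the bonds change? Along the path the bonds change in one stage.

Where does the transition state lie? The transition state comes at 44% of the stretch of the path in which the bonds change, and judged by how far the bond changes have come, the transition state is central.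

How high does it stand? The climb comes out as a barrier in electronic energy above the minimum at the reactant end of the path at B3LYP-D3(BJ)/def2-SVP in the gas phase that comes to 38.0 kcal/mol. Beside it stands a barrier in electronic energy above the minimum at the reactant end of the path at ωB97M-V/def2-TZVP//B3LYP-D3(BJ)/def2-SVP in the gas phase that comes to 41.5 kcal/mol.

Where on the stretch does C9-C1 pass the middle of its change? C9-C1 reaches half of its change at 46% of the stretch of the path in which the bonds change.

Look at C9-C1 once more. 49% into the stretch of the path in which the bonds change, the electronic energy at B3LYP-D3(BJ)/def2-SVP in the gas phase stands at 37.5 kcal/mol above the minimum at the reactant end of the path; C9-C1 is 2.20 Å long (bond order 0.48). At 49% of that stretch the path is not yet at its end: the energy there lies 41.1 kcal/mol above the minimum at the product end of the path. The calculation gives a -3.6 kcal/mol reaction energy in electronic energy between the minima at the two ends of the path at B3LYP-D3(BJ)/def2-SVP in the gas phase.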